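`N#C[c:1]1[cH:5][cH:3]o[cH:8]1.C=C[CH:4]=[O:9]`

The ring in which the bonds change has six atoms: C3, C5, C1, C8, O9 and C4. Four of these belong to the furan and two to the aldehyde, and the two molecules approach each other exo. The furan is `N#C[c:1]1[cH:5][cH:3]o[cH:8]1`. Walking round it, C3 and C8 are the two carbons bonded to the ring oxygen, and C5 and C1 are the two carbons between them. C1 carries the cyano group and is bonded to C8. C5 carries a hydrogen and is bonded to C3. The partner is acrolein, `C=C[CH:4]=[O:9]`. C4 is the aldehyde carbon, with its hydrogen and a vinyl group, and O9 is the aldehyde oxygen.

The aldehyde bridges the two carbons next to the furan oxygen. C3-C4 forms as a new carbon-carbon bond, and C8-O9 forms as a new carbon-oxygen bond. C4-O9 drops to a single bond. C3-C5 and C1-C8 each drop to a single bond, and C5-C1 rises to a double bond. The ring oxygen keeps its bonds to C3 and C8.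

The product is `C=C[C@@H:4]1[C@@H:3]2O[C@@H:8]([C:1](C#N)=[CH:5]2)[O:9]1`, a bicyclic compound with seven ring atoms. C3 and C8 are the bridgeheads, and three bridges link them: the ring oxygen alone, the pair C5 and C1, and the pair C4 and O9. The cyano group ends up on C1, an alkene carbon next to the bridgehead C8. The vinyl group ends up on C4, a saturated carbon with one hydrogen, next to the bridgehead C3. C8 ends up bonded to two oxygens, the old ring oxygen and O9.

32 reactions that we have computed ourselves make up a card of this reaction's class: each, as drawn, a hetero-Diels-Alder reaction of a diene with a heterodienophile, each with a path that joins its two ends; all of them are computed here along the path that takes the exo approach, and pair a furan with an aliphatic aldehyde. At ωB97M-V/def2-TZVP//B3LYP-D3(BJ)/def2-SVP in the gas phase, all energies are electronic; a barrier counts from the separated molecules. The card's barriers have a median of 26.4 kcal/mol; eight of ten lie between 15.7 kcal/mol and 29.3 kcal/mol. With each member left out in turn, the median of the others misses its barrier by 4.7 kcal/mol on the mean and comes within two kcal/mol for 38% of them. For this reaction the estimate, the median of the other members, is 26.3 kcal/mol. Computed for this reaction itself, the barrier is 28.3 kcal/mol. This barrier lies inside the span in which eight of ten of the card's barriers lie. The estimate missed by 2.0 kcal/mol, too low; that is smaller than the card's mean error of 4.7 kcal/mol. At the saddle point, for C3-C4 the card's middle eight tenths run from 1.82 Å to 1.96 Å, the card's estimate is 1.86 Å, the calculated length 2.02 Å; for C8-O9 the card's middle eight tenths run from 1.90 Å to 2.10 Å, the card's estimate is 2.01 Å, the calculated length 1.80 Å. Judged by how far the bond changes have come, the transition state is central.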